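Let us start with what the drawing tells us. The diene `CC[C:4]1=[CH:9][CH:6]=[CH:2]C1` is a five-membered ring, and its ethyl group sits on C4, one end of the diene; the other end, C2, carries only hydrogen. In `[CH2:5]=[CH:3]C=O` the aldehyde group sits on C3, and C5 is a plain methylene end. Two bonds form, C4-C3 and C2-C5. C4-C9, C6-C2 and C3-C5 each drop to a single bond, while C9-C6 rises to a double bond. The reacting atoms form a ring of six atoms at the transition state, which is endo, with the aldehyde partner s-cis, and the product is `CC[C@]12C=C[C@H](C[C@@H]1C=O)C2`.

How high is the barrier, and which number do we mean when we say that? We need a convention before we write anything down: energies are given in electronic energy at ωB97M-V/def2-TZVP//B3LYP-D3(BJ)/def2-SVP in the gas phase, unless something else is named, and a barrier is counted from the separated molecules.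

With that settled, the saddle point shows an 11.6 kcal/mol barrier in electronic energy above the separated molecules at ωB97M-V/def2-TZVP//B3LYP-D3(BJ)/def2-SVP in the gas phase. Now we walk through the kinds of energy. With the vibrational ground state included we have a 13.8 kcal/mol barrier in electronic energy with zero-point energy above the separated molecules at ωB97M-V/def2-TZVP//B3LYP-D3(BJ)/def2-SVP in the gas phase. The thermal terms then give a 12.9 kcal/mol barrier in enthalpy above the separated molecules at ωB97M-V/def2-TZVP//B3LYP-D3(BJ)/def2-SVP in the gas phase. The next kind on our list yields a 26.5 kcal/mol barrier in free energy (harmonic, 1 atm) above the separated molecules at ωB97M-V/def2-TZVP//B3LYP-D3(BJ)/def2-SVP in the gas phase.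

What about the soft vibrations? In the treatment after Grimme, each vibration's entropy lies between that of a harmonic oscillator and that of a free rotor, closer to the rotor the softer the vibration, while zero-point energy and enthalpy stay harmonic. Treated that way, the same saddle point has a 27.0 kcal/mol barrier in free energy (low modes after Grimme, 1 atm) above the separated molecules at ωB97M-V/def2-TZVP//B3LYP-D3(BJ)/def2-SVP in the gas phase. With the other standard state we write a 25.1 kcal/mol barrier in free energy (low modes after Grimme, 1 M) above the separated molecules at ωB97M-V/def2-TZVP//B3LYP-D3(BJ)/def2-SVP in the gas phase.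

Now we keep the geometries and change the level. Side by side, the barrier in electronic energy above the separated molecules in the gas phase, always with the saddle point and the minima on both sides as optimised at B3LYP-D3(BJ)/def2-SVP, comes to 5.2 kcal/mol at B3LYP-D3(BJ)/def2-SVP, 9.1 kcal/mol at B3LYP-D3(BJ)/def2-TZVP, 9.1 kcal/mol at M06-2X/6-311+G(d,p), 11.1 kcal/mol at M06-2X/def2-TZVP and 11.6 kcal/mol at ωB97M-V/def2-TZVP. As shifts against the geometry's own level: set against B3LYP-D3(BJ)/def2-SVP, B3LYP-D3(BJ)/def2-TZVP//B3LYP-D3(BJ)/def2-SVP raises the barrier, counted from the separated molecules, by 3.9 kcal/mol, both in electronic energy in the gas phase. Likewise, set against B3LYP-D3(BJ)/def2-SVP, M06-2X/6-311+G(d,p)//B3LYP-D3(BJ)/def2-SVP raises the barrier, counted from the separated molecules, by 3.9 kcal/mol, both in electronic energy in the gas phase. And finally, set against B3LYP-D3(BJ)/def2-SVP, M06-2X/def2-TZVP//B3LYP-D3(BJ)/def2-SVP raises the barrier, counted from the separated molecules, by 5.9 kcal/mol, both in electronic energy in the gas phase.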